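`CC[C:4](C)=[N+:9]=[N-:1].COC(=O)C[C:3]#[C:8]C`

The one position that varies in this series is the group on C3 of the alkyne, and six groups are tried there: (methoxycarbonyl)methyl, 3-furyl, 3-pyridyl, cyanomethyl, 2-pyridyl and acetoxymethyl. The other partner is the same in all six, the diazo compound `CC[C:4](C)=[N+:9]=[N-:1]`, whose carbon C4 carries a methyl and an ethyl group. The (methoxycarbonyl)methyl member, drawn whole with labels on the reacting atoms, is `CC[C:4](C)=[N+:9]=[N-:1].COC(=O)C[C:3]#[C:8]C>>CC[C@@:4]1(C)[N:9]=[N:1][C:8](C)=[C:3]1CC(=O)OC`.

Every member shares this skeleton of change. Two bonds form, C4-C3 and N1-C8. The reacting atoms make a ring of five atoms at the transition state, and the drawn product keeps that ring, which runs from C4 through N9, N1, C8 and C3 back to C4. As drawn, C4-N9 drops to a single bond. C3-C8, a triple bond in the alkyne, is a double bond in the product. In all six alkynes C8 bears a methyl group, and the drawn products all have the same orientation: the varied group stands on the ring carbon joined to C4, and the methyl group on the ring carbon joined to N1.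

What differs is attached directly to C3, a reacting atom, so the varied group stands at one end of the new bond C4-C3. As drawn, the six groups divide into two sets of three. In the 3-furyl, 3-pyridyl and 2-pyridyl members a ring carbon is bonded to C3 itself, as in `C[C:8]#[C:3]c1ccoc1`, `C[C:8]#[C:3]c1cccnc1` and `C[C:8]#[C:3]c1ccccn1`. The furan ring has five ring atoms, one of them oxygen, and each pyridine ring has six, one of them nitrogen. In the 2-pyridyl member that nitrogen is bonded to the ring carbon attached to C3, while in the 3-pyridyl member one carbon lies between them, as one carbon does between the oxygen and that ring carbon in the 3-furyl member. In the (methoxycarbonyl)methyl, cyanomethyl and acetoxymethyl members a methylene carbon stands between C3 and the functional group, as in `CC#CCC(=O)OC`, `CC#CCC#N` and `CC#CCOC(C)=O`. That methylene carbon is bonded to the carbonyl carbon of a methyl ester in the first of these, to the cyano carbon in the second, and to the single-bonded oxygen of an ester group in the third.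

The drawings settle connectivity and nothing beyond it. How high is the climb in each member? Which other quantity changes from member to member along with it: the reaction energy, a distance at the transition state, the evenness of bond formation, a charge? Each of these has to be taken on its own.

For the energies that now enter, unless the sentence names something else, read every energy as electronic energy at ωB97M-V/def2-TZVP on geometries from B3LYP-D3(BJ)/def2-SVP in the gas phase and every barrier as measured from the separated molecules. Two members from the two different sets can be placed side by side: the barrier in electronic energy above the separated molecules at ωB97M-V/def2-TZVP//B3LYP-D3(BJ)/def2-SVP in the gas phase for the (methoxycarbonyl)methyl member, 13.0 kcal/mol, and that for the 3-furyl member, 12.4 kcal/mol, are about the same. Next stands a barrier of 11.4 kcal/mol in electronic energy above the separated molecules at ωB97M-V/def2-TZVP//B3LYP-D3(BJ)/def2-SVP in the gas phase for the 3-pyridyl member. Another pair from the two sets is compared directly: the barrier in electronic energy above the separated molecules at ωB97M-V/def2-TZVP//B3LYP-D3(BJ)/def2-SVP in the gas phase for the cyanomethyl member, 13.2 kcal/mol, is higher than that for the 2-pyridyl member, 9.9 kcal/mol. The acetoxymethyl group brings a barrier of 10.9 kcal/mol in electronic energy above the separated molecules at ωB97M-V/def2-TZVP//B3LYP-D3(BJ)/def2-SVP in the gas phase for the acetoxymethyl member. The six values span a range of 3.3 kcal/mol between the lowest and the highest value of the barrier in electronic energy above the separated molecules at ωB97M-V/def2-TZVP//B3LYP-D3(BJ)/def2-SVP in the gas phase in the series.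

The energy of the whole reaction, from the separate molecules to the closed ring, is the quantity to take up now. The ester on its methylene gives a reaction energy for the (methoxycarbonyl)methyl member of -62.0 kcal/mol in electronic energy between the separate, relaxed molecules of the two sides at ωB97M-V/def2-TZVP//B3LYP-D3(BJ)/def2-SVP in the gas phase. The furan ring stands at a reaction energy for the 3-furyl member of -61.0 kcal/mol in electronic energy between the separate, relaxed molecules of the two sides at ωB97M-V/def2-TZVP//B3LYP-D3(BJ)/def2-SVP in the gas phase. With the 3-pyridyl group comes a reaction energy for the 3-pyridyl member of -59.4 kcal/mol in electronic energy between the separate, relaxed molecules of the two sides at ωB97M-V/def2-TZVP//B3LYP-D3(BJ)/def2-SVP in the gas phase. The calculation assigns the cyano group a reaction energy for the cyanomethyl member of -62.0 kcal/mol in electronic energy between the separate, relaxed molecules of the two sides at ωB97M-V/def2-TZVP//B3LYP-D3(BJ)/def2-SVP in the gas phase. For the nitrogen placed beside the ring carbon attached to C3 there is a reaction energy for the 2-pyridyl member of -62.8 kcal/mol in electronic energy between the separate, relaxed molecules of the two sides at ωB97M-V/def2-TZVP//B3LYP-D3(BJ)/def2-SVP in the gas phase. The acetoxymethyl group completes the list with a reaction energy for the acetoxymethyl member of -62.2 kcal/mol in electronic energy between the separate, relaxed molecules of the two sides at ωB97M-V/def2-TZVP//B3LYP-D3(BJ)/def2-SVP in the gas phase.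

Does the reaction energy go along with the barrier here?

Among the six members, in three of the five pairs that differ in both, the lower barrier in electronic energy above the separated molecules at ωB97M-V/def2-TZVP//B3LYP-D3(BJ)/def2-SVP in the gas phase goes with the lower reaction energy between the separate, relaxed molecules of the two sides, in the other two with the higher: the two do not go one way together; in four further pairs the barrier differs though the reaction energy does not.

Now the distance N1-C8 at the transition state. The optimised structures have N1-C8 at 2.31 Å at the transition state of the (methoxycarbonyl)methyl member, N1-C8 at 2.23 Å at the transition state of the 3-furyl member and N1-C8 at 2.20 Å at the transition state of the 3-pyridyl member. The remaining three structures have N1-C8 at 2.31 Å at the transition state of the cyanomethyl member, N1-C8 at 2.25 Å at the transition state of the 2-pyridyl member and N1-C8 at 2.30 Å at the transition state of the acetoxymethyl member.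

Does the N1-C8 distance at the transition state go along with the barrier?

Among the six members, in four of the six pairs that differ in both, the lower barrier in electronic energy above the separated molecules at ωB97M-V/def2-TZVP//B3LYP-D3(BJ)/def2-SVP in the gas phase goes with the shorter N1-C8 distance at the transition state, in the other two with the longer: the two do not go one way together; in three further pairs the barrier differs though that distance does not.

Bond orders and charges remain. The charges are IAO charges and the bond orders are of Wiberg's kind, in the IAO basis, at B3LYP-D3(BJ)/def2-SVP. Where on the path do these structures stand? The transition state is early in all six members. How evenly do the two new bonds develop in each member? The transition states show a synchronicity of 0.91 at the transition state of the (methoxycarbonyl)methyl member, a synchronicity of 0.99 at the transition state of the 3-furyl member and a synchronicity of 0.97 at the transition state of the 3-pyridyl member. The other three show a synchronicity of 0.92 at the transition state of the cyanomethyl member, a synchronicity of 0.99 at the transition state of the 2-pyridyl member and a synchronicity of 0.93 at the transition state of the acetoxymethyl member. One member can be taken bond by bond: at the transition state of the 3-pyridyl member, N1-C8 and C4-C3 are about equally far along. On average the two forming bonds stand at 26% of their change in bond order at the transition state of the 3-pyridyl member.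

One charge can be compared across all six, that on the diazo carbon, which is joined to the varied group's carbon in the product. The transition states carry a charge of 0.03 e on C4 at the transition state of the (methoxycarbonyl)methyl member, a charge of 0.04 e on C4 at the transition state of the 3-furyl member and a charge of 0.04 e on C4 at the transition state of the 3-pyridyl member. In the other three the calculation finds a charge of 0.02 e on C4 at the transition state of the cyanomethyl member, a charge of 0.05 e on C4 at the transition state of the 2-pyridyl member and a charge of 0.03 e on C4 at the transition state of the acetoxymethyl member.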